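`[CH2:4]=[O+:2][O-:7].O=C(C1CC1)[CH:3]=[CH2:6]>>O=C(C1CC1)[C@@H:3]1[O:7][O:2][CH2:4][CH2:6]1`

`[CH2:4]=[O+:2][O-:7].O=C(c1ccco1)[CH:3]=[CH2:6]>>O=C(c1ccco1)[C@@H:3]1[O:7][O:2][CH2:4][CH2:6]1`

The pair shown is made of two reactions of a single class: each time, from left to right as drawn, a 1,3-dipolar cycloaddition of a carbonyl oxide to an alkene.

Same in the cyclopropyl member and the 2-furyl member: the left-hand side holds the carbonyl oxide, with C4 as its methylene carbon, O2 as its central oxygen and O7 as its end oxygen, beside a ketone carrying a vinyl group, where C3 is the vinyl carbon on the carbonyl carbon and C6 the terminal methylene. The right-hand side is one molecule, still a ketone, now with a five-membered ring of three carbons and two oxygens. Ring order: C3, O7, O2, C4, C6, closing on C3. New bonds: C4-C6 and O7-C3, two in all. C4-O2 drops to a single bond. C6-C3 drops to a single bond. The formal charges on O2 and O7 are gone on the right-hand side. The one changed group sits on the carbonyl carbon: a cyclopropyl group in the cyclopropyl member, a 2-furyl group in the 2-furyl member. On both sides that carbonyl carbon is bonded to C3, so the group stands one atom away from C3, on no atom whose bonds change.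

The four numbers rest on the structures optimised in the gas phase; which member has the lower, that is the more negative, reaction energy is said only for differences above 1.0 kcal/mol; right-hand side less left-hand side, taken between the separate, relaxed molecules of the two sides: that is either member's reaction energy; the four reaction energies are electronic energies, computed at B3LYP-D3(BJ)/def2-SVP.

In the gas phase the cyclopropyl member shows a reaction energy of -68.0 kcal/mol, the 2-furyl member one of -65.6 kcal/mol; the difference comes to 2.4 kcal/mol, and the lower value belongs to the cyclopropyl member.

In a conductor-like polarizable continuum model of toluene, -65.2 kcal/mol is computed as the reaction energy of the cyclopropyl member, -63.1 kcal/mol as that of the 2-furyl member: the cyclopropyl member is lower in reaction energy by 2.1 kcal/mol.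

On paper, the 2-furyl member's reaction forwards and the cyclopropyl member's backwards add up to an exchange, whose energy is the 2-furyl member's reaction energy less the cyclopropyl member's.

As the medium changes, the cyclopropyl member's reaction energy shifts by +2.8 kcal/mol, the 2-furyl member's by +2.5 kcal/mol; the difference was +2.4 kcal/mol and becomes +2.1 kcal/mol: a change of 0.3 kcal/mol.

From 175 reactions of this class 196 pairs were formed and counted: a pair's difference changes by a median of 0.3 kcal/mol, against 2.3 kcal/mol for a reaction energy alone, both as sizes; in eight pairs out of ten the change is 0.6 kcal/mol or less; of 136 pairs with a lower member in the gas phase, that member is still the lower in the conductor-like model of toluene in 130, the other one in none, and the call is too close in 6; the pairs counted for the class include this pair.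

If a pair is a new one of this class, no correction is applied: the difference in the gas phase is taken over in the conductor-like model of toluene, and eight times out of ten that misses by 0.6 kcal/mol or less; the lower member stays the lower in 130 of 136 pairs that can be ranked; single reaction energies are shifted at least twice as much, 2.3 kcal/mol against 0.3 kcal/mol in the median; whether the continuum model is right in itself, these counts do not say.

The rule, applied to this pair, misses by 0.3 kcal/mol, within the 0.6 kcal/mol allowed; in the gas phase as in the conductor-like model of toluene, the lower reaction energy belongs to the cyclopropyl member.

How often such an estimate holds was counted on some computed cases of the class; for further cases it may hold less often.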